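I start with what is drawn. The reactant is `[H]/[N:3]=[C:8]([C:9](C)=N)\[C:2](C)=[CH:6]/[NH2:5]`. C8 is an imine carbon: it is double-bonded to N3, which bears a hydrogen. C8 carries two carbon neighbours, C9 and C2. C9 is itself an imine carbon with a methyl group. C2 has a methyl group and a double bond to C6. C6 holds one hydrogen and the amino nitrogen N5.

Now the product, `[H]/N=[C:9](\C)[CH:6]([C:2](C)=[C:8]=[NH:3])[NH2:5]`. C9 sits on C6. I commit to the bookkeeping. C9-C6 forms. C8-C9 breaks. C2-C6 drops to a single bond. C8-C2 rises to a double bond. C8 then has a double bond on each side, to C2 and to N3. C6 becomes a saturated carbon with the amino group still on it. The reacting atoms C8, C2, C6 and C9 close a ring of four atoms at the transition state. The imine group on C9 shifts from one end of a three-carbon chain to the other.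

What would one guess from the drawing alone? The forecaster reasoned that the amino group pushes electron density through the chain. It thought C9 would be the electrophilic partner for C6, mistaking C6 for the nucleophilic carbon, which in this enamine is C2. The forecaster pictured C6 reaching for C9 while C9 is still attached to C8, and it expected C8-C9 to let go only afterwards. It expected these two events to be displaced enough to give an addition-like phase and then a fragmentation-like phase, with no intermediate between them. The forecaster judged the product to be the poorer structure, and it concluded that the transition state should lie late. It argued that a shift through a four-membered arrangement should be costly, and that the unfavourable product side should add to the cost.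

Now I walk the path. Two conventions are needed: by bond order is meant the Wiberg bond order in the IAO basis, and energies are given in electronic energy at B3LYP-D3(BJ)/def2-SVP in the gas phase, unless something else is named, and a barrier is counted from the minimum at the reactant end of the path.

I look at the two bonds to C9 near the reactant end: at 1% of the stretch of the path in which the bonds change the electronic energy at B3LYP-D3(BJ)/def2-SVP in the gas phase is 51.3 kcal/mol above the minimum at the reactant end of the path, with C9-C6 at 2.48 Å (bond order 0.03), C8-C9 at 1.56 Å (0.92).

Next I go to the middle of the stretch and look at the same pair. There, at 51% of that stretch the energy is 85.5 kcal/mol, with C9-C6 at 2.08 Å (bond order 0.45), C8-C9 at 1.91 Å (0.40).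

How far along does each bond pass its midpoint? For the new bond, C9-C6 is half changed at 53% of the stretch of the path in which the bonds change. For the old one, C8-C9 is half changed at 45% of that stretch. On the sequence: the blind forecast that C9-C6 would change before C8-C9 along the path has the numbers leaning against it: they put C8-C9 ahead, though not by enough on every measure for a firm call.

Do the changes come in separate phases? The forecast that the path would run in two stages does not hold: along the path the bonds change in one stage.

Where is the top? In the calculation, the transition state comes at 44% of the stretch of the path in which the bonds change. As for its position, the blind forecast that the transition state would be late does not hold: judged by how far the bond changes have come, the transition state is central.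

How high is it? The path's own top amounts to an 87.0 kcal/mol barrier in electronic energy above the minimum at the reactant end of the path at B3LYP-D3(BJ)/def2-SVP in the gas phase. The single-point check on the same geometries yields an 86.7 kcal/mol barrier in electronic energy above the minimum at the reactant end of the path at ωB97M-V/def2-TZVP//B3LYP-D3(BJ)/def2-SVP in the gas phase. Regarding the height, the blind forecast of 42.0 kcal/mol for the barrier in electronic energy above the minimum at the reactant end of the path at B3LYP-D3(BJ)/def2-SVP in the gas phase was 45.0 kcal/mol too low.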